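Which groups sit on and next to the reacting atoms in `C[C:1](=[CH2:9])[CH:6]=[O:2].C1C[CH:8]=[CH:7]1>>C[C:1]1=[CH:6][O:2][C@@H:8]2CC[C@@H:7]2[CH2:9]1`? On the left stand two molecules. In the unsaturated aldehyde, C1 carries a methyl group, the methylene end C9 and the aldehyde carbon C6, whose oxygen is O2. C6 bears one hydrogen and C9 bears two. In the cyclobutene, C7 and C8 are the two alkene carbons, each with one hydrogen and each joined to one ring methylene, and the two methylene carbons complete a ring of four atoms.

Which atoms of the aldehyde take part? C9, C1, C6 and O2 make an unbroken chain of four atoms. C9-C1 and C6-O2 are double bonds as drawn, joined by the single bond C1-C6. The ends of this chain are C9 and O2, and the double bond C7-C8 of the cyclobutene offers its two carbons to those two ends.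

What is made of these ends? In the product C9 is bonded to C7 and O2 to C8, so a six-membered ring closes through C1, C6, O2, C8, C7 and C9. This ring holds one oxygen and one double bond, C1-C6, with the methyl group on C1. The aldehyde is gone: C6 now holds O2 by a single bond. C7 and C8 remain bonded to each other, and the four-membered ring is fused to the new ring along that bond.

What does the saddle point look like? At the transition state the reacting atoms form a ring of six atoms, and its shape is exo.

How high is the barrier on the way to this ring?

No structure was relaxed in a solvent: each number there rests on single points at the gas-phase geometries and is set against the gas phase; energies are electronic, at B3LYP-D3(BJ)/def2-SVP, the barrier counted from the complex of the two partners; 0.5 kcal/mol or less counts as about the same. The calculation gives the step a barrier of 19.9 kcal/mol in the gas phase.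

For acetonitrile, the conductor-like model raises the barrier by 0.3 kcal/mol; SMD raises it by 0.4 kcal/mol: both count as about the same as in the gas phase. For toluene, the conductor-like model raises the barrier by 0.2 kcal/mol; SMD raises it by 0.3 kcal/mol: both count as about the same as in the gas phase. In the conductor-like model the barrier comes out about the same in acetonitrile and in toluene: 0.1 kcal/mol apart.

By charge is meant the IAO charge. The labelled atoms are C9, C1, C6 and O2 of the aldehyde and C7 and C8 of the cyclobutene: C9-C7 and O2-C8 form, C1-C6 rises to a double bond, and C9-C1, C6-O2 and C7-C8 each drop to a single bond. Signs aside, the labelled atoms bear 0.17 e less charge at the transition state than at the reactant end of the path. In every 100 steps computed alike whose labelled atoms bear over 0.10 e less charge, signs aside, at the transition state, acetonitrile in the conductor-like model lowers the barrier in 31, raises it in 33 and leaves it about the same in 36: this step belongs to the 36 with about the same barrier; in SMD acetonitrile leaves this step's barrier about the same.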